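Look at what sits on the reacting atoms in `[H]/N=C(/C)[C:1](=C)/[N+:8](O)=[C-:6]/[H]>>[H]/N=C(/C)[C:1](=C)/[CH:6]=[N:8]/O`. C1 has three neighbours: a methylene end, joined to it by a double bond; the carbon of the imine group, which also carries a methyl group; and N8. N8 bears a positive formal charge and a hydroxy group, and it is double-bonded to C6. C6 bears a negative formal charge and one hydrogen.

Now read across the arrow. On the right, C1 is bonded to C6, C6 is double-bonded to N8, the hydroxy group is still on N8, and both formal charges are gone. Two bonds change: C1-C6 forms and C1-N8 breaks. So the unit built around C1 moves from the nitrogen to the neighbouring carbon, and everything else stays where it was drawn.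

The saddle point of this shift and the minima on both sides were optimised at B3LYP-D3(BJ)/def2-SVP, in gas phase. Every other level you will meet today is a single point on those geometries. What do you want to know? How high is the barrier, what is the reaction energy, and how far do these numbers differ from level to level?

Let us fix the convention: barriers are counted from the minimum at the reactant end of the path; unless something else is named they are given in electronic energy, in the gas phase, at B3LYP-D3(BJ)/def2-SVP. Where do we begin? With the geometry's own level, where the calculation arrives at a barrier of 43.2 kcal/mol in electronic energy above the minimum at the reactant end of the path at B3LYP-D3(BJ)/def2-SVP in the gas phase. And the far end of the path? There you find a reaction energy of -46.8 kcal/mol in electronic energy between the minima at the two ends of the path at B3LYP-D3(BJ)/def2-SVP in the gas phase.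

Which level comes next? Take B3LYP/def2-SVP, with the basis set unchanged. This single point yields a barrier of 42.9 kcal/mol in electronic energy above the minimum at the reactant end of the path at B3LYP/def2-SVP//B3LYP-D3(BJ)/def2-SVP in the gas phase. Beside it stands a reaction energy of -47.6 kcal/mol in electronic energy between the minima at the two ends of the path at B3LYP/def2-SVP//B3LYP-D3(BJ)/def2-SVP in the gas phase. Write down the shift: going from B3LYP-D3(BJ)/def2-SVP to B3LYP/def2-SVP//B3LYP-D3(BJ)/def2-SVP, in electronic energy in the gas phase, moves the barrier, counted from the minimum at the reactant end of the path, by 0.2 kcal/mol, which counts as about the same.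

Now change functional and basis set in one go, with M06-2X/def2-TZVP. Here you get a barrier of 42.6 kcal/mol in electronic energy above the minimum at the reactant end of the path at M06-2X/def2-TZVP//B3LYP-D3(BJ)/def2-SVP in the gas phase. The step comes with a reaction energy of -46.3 kcal/mol in electronic energy between the minima at the two ends of the path at M06-2X/def2-TZVP//B3LYP-D3(BJ)/def2-SVP in the gas phase. And the shift? Going from B3LYP-D3(BJ)/def2-SVP to M06-2X/def2-TZVP//B3LYP-D3(BJ)/def2-SVP, in electronic energy in the gas phase, moves the barrier, counted from the minimum at the reactant end of the path, by 0.5 kcal/mol, which counts as about the same.

One level remains. Its single point comes to a barrier of 43.2 kcal/mol in electronic energy above the minimum at the reactant end of the path at ωB97M-V/def2-TZVP//B3LYP-D3(BJ)/def2-SVP in the gas phase. For the whole step you read a reaction energy of -45.8 kcal/mol in electronic energy between the minima at the two ends of the path at ωB97M-V/def2-TZVP//B3LYP-D3(BJ)/def2-SVP in the gas phase. What is left to note down for your list? Going from B3LYP-D3(BJ)/def2-SVP to ωB97M-V/def2-TZVP//B3LYP-D3(BJ)/def2-SVP, in electronic energy in the gas phase, moves the barrier, counted from the minimum at the reactant end of the path, by 0.1 kcal/mol, which counts as about the same.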